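Let us start with what the forecaster has on the board and what it lacks. It has the two drawn structures, `[H]/[C-:1]=[N+:3](\N)[C:2](=C)N=C` on the left and `C=N[C:2](=C)/[CH:1]=[N:3]/N` on the right, the list of bonds that change, and the method. It has no energy, no distance and no optimised geometry. In the drawing on the left, C1 bears the formal negative charge and a hydrogen, N3 bears the formal positive charge, and N3 holds both an amino group and C2. C2 in turn holds a terminal methylene group and an imine nitrogen. On the right, C2 is attached to C1, N3 keeps its amino group, and no formal charges remain. Reading the two drawings against each other, C2-C1 forms and C2-N3 breaks, while C1 and N3 stay joined throughout.

Now the reasoning from the structures alone. The forecaster pictured C2 moving from N3 to the neighbouring C1 while bridging the two atoms. The forecaster reasoned that the product should lie well below the reactant, since the drawn charge separation would be gone. It thought that sharing of the negative charge on C1 with the neighbouring cationic nitrogen would make the climb somewhat harder. The forecaster argued that the unsaturated substituents on the migrating C2 should ease its passage, and that the positive charge on N3 should weaken the bond being given up. Weighing these, the forecaster expected a moderate barrier. The forecaster inferred that the large release of energy would pull the saddle point toward the reactant side, so that the departing bond should be stretched only a little while the arriving one should still be long.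

We now turn to the optimised structures, beginning with geometry. In the starting minimum we find C2-N3 measuring 1.46 Å at the reactant end of the path. At the saddle point the same contact appears as C2-N3 measuring 1.66 Å at the transition state. On that distance, the forecast of 1.72 Å for C2-N3 was 0.06 Å too long, which counts as a hit. The other bond we follow backwards from its end value, C2-C1 measuring 1.48 Å at the product end of the path. Where the path crests, the calculation has C2-C1 measuring 1.87 Å at the transition state. The forecast of 1.98 Å for C2-C1 was 0.11 Å too long, which counts as a hit.

Distances are one way to ask how far the migration has come; bond orders are another, and we need a convention for them: by bond order is meant the Wiberg bond order in the IAO basis, by charge the IAO charge, at B3LYP-D3(BJ)/def2-SVP. The computed saddle point carries a bond order of 0.46 for C2-C1 at the transition state and a bond order of 0.60 for C2-N3. Expressed as progress, C2-C1 has covered 43% of the way to its product bond order, and C2-N3 has covered 36% of the way to its product bond order. For the pair, on average the two forming and breaking bonds stand at 39% of their change in bond order. Regarding the place of the saddle point on the path, the blind forecast that the transition state would be early holds: the saddle point is early. We may add that the path runs in one stage.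

The charges on the three reacting atoms can be set side by side as well. The migration terminus goes from C1 with a charge of -0.33 e at the reactant end of the path to C1 with a charge of -0.24 e at the transition state. For the nitrogen we have N3 with a charge of 0.04 e at the reactant end of the path and N3 with a charge of -0.05 e at the transition state. The migrating carbon shows C2 with a charge of 0.20 e at the reactant end of the path and C2 with a charge of 0.21 e at the transition state.

That leaves the energies, and here too a convention comes in once: barriers are counted from the minimum at the reactant end of the path; unless something else is named they are given in electronic energy, in the gas phase, at ωB97M-V/def2-TZVP//B3LYP-D3(BJ)/def2-SVP. Between the two ends, the calculation finds a -44.6 kcal/mol reaction energy in electronic energy between the minima at the two ends of the path at ωB97M-V/def2-TZVP//B3LYP-D3(BJ)/def2-SVP in the gas phase. The climb to the saddle point comes out as a 44.9 kcal/mol barrier in electronic energy above the minimum at the reactant end of the path at ωB97M-V/def2-TZVP//B3LYP-D3(BJ)/def2-SVP in the gas phase. Concerning this height, the blind forecast of 24.0 kcal/mol for the barrier in electronic energy above the minimum at the reactant end of the path at ωB97M-V/def2-TZVP//B3LYP-D3(BJ)/def2-SVP in the gas phase was 20.9 kcal/mol too low.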